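`C[S@:8]([CH2:1][C:7](Cl)=[CH2:5])=[N:4]C(=O)c1ccccc1F`

Three groups sit on the sulfur atom S8 of `C[S@:8]([CH2:1][C:7](Cl)=[CH2:5])=[N:4]C(=O)c1ccccc1F`: a methyl group, the methylene carbon C1 of a chlorinated three-carbon chain, and the nitrogen N4. N4 in turn carries a benzoyl group whose ring has a fluorine on the carbon next to the one bearing the carbonyl group. Along the chain, C1 is joined by a single bond to C7, C7 bears the chlorine, and a double bond joins C7 to the terminal methylene carbon C5. The atoms C5, C7, C1, S8 and N4 thus form an open chain of five, with C5 and N4 at its two ends. The reaction as drawn is `C[S@:8]([CH2:1][C:7](Cl)=[CH2:5])=[N:4]C(=O)c1ccccc1F>>C[S:8][N:4](C(=O)c1ccccc1F)[CH2:5][C:7](Cl)=[CH2:1]`. The step drawn here, read from left to right, is a [2,3] rearrangement of an allyl sulfilimine to an N-allyl sulfenamide. Read from the drawing, C5-N4 forms and C1-S8 breaks. C7-C1 rises to a double bond, and C5-C7 and S8-N4 each drop to a single bond. The methyl group stays on sulfur, the acyl group stays on nitrogen, and the chlorine stays on C7.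

The saddle point and the minima on both sides were optimised at B3LYP-D3(BJ)/def2-SVP in the gas phase; every other level below is a single point on those structures. How high does the saddle point lie above the sulfilimine? How much energy separates the sulfilimine from the sulfenamide? And what do the other levels give for these two quantities? Unless something else is named, an energy here is an electronic energy at B3LYP-D3(BJ)/def2-SVP in the gas phase and a barrier is counted from the reactant at its lowest located minimum. For the geometry's own level, the calculation arrives at a barrier of 12.4 kcal/mol above the reactant at its lowest located minimum, in electronic energy at B3LYP-D3(BJ)/def2-SVP in the gas phase. The two ends of the step are separated by a reaction energy that comes to -26.8 kcal/mol between the reactant and the product, each at its lowest located minimum, in electronic energy at B3LYP-D3(BJ)/def2-SVP in the gas phase.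

The single points begin with a barrier of 15.6 kcal/mol above the reactant at its lowest located minimum, in electronic energy at B3LYP/6-31G(d)//B3LYP-D3(BJ)/def2-SVP in the gas phase. For the two ends of the step, the same single points yield a reaction energy that comes to -22.9 kcal/mol between the reactant and the product, each at its lowest located minimum, in electronic energy at B3LYP/6-31G(d)//B3LYP-D3(BJ)/def2-SVP in the gas phase. With B3LYP-D3(BJ)/def2-SVP as the reference, B3LYP/6-31G(d)//B3LYP-D3(BJ)/def2-SVP gives a barrier, counted from the reactant at its lowest located minimum, that is 3.2 kcal/mol higher, in electronic energy in the gas phase. Another functional, on the basis set of the geometry's own level, brings a barrier of 18.6 kcal/mol above the reactant at its lowest located minimum, in electronic energy at ωB97X-D/def2-SVP//B3LYP-D3(BJ)/def2-SVP in the gas phase. Its value for the two ends of the step is a reaction energy that comes to -29.0 kcal/mol between the reactant and the product, each at its lowest located minimum, in electronic energy at ωB97X-D/def2-SVP//B3LYP-D3(BJ)/def2-SVP in the gas phase. With B3LYP-D3(BJ)/def2-SVP as the reference, ωB97X-D/def2-SVP//B3LYP-D3(BJ)/def2-SVP gives a barrier, counted from the reactant at its lowest located minimum, that is 6.2 kcal/mol higher, in electronic energy in the gas phase. Outside that comparison, for steps of this kind the more reliable ωB97M-V/def2-TZVP puts the reaction energy about 10 kcal/mol higher than ωB97X-D/def2-SVP does, which would make it about -19 kcal/mol for this step. ωB97M-V/def2-TZVP also gives this step a barrier of 23.6 kcal/mol.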